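I start with what is drawn. The dipole is `[CH2:9]=[N+:6]=[N-:1]`: a methylene end C9, a central nitrogen N6, a terminal nitrogen N1. The alkene is `C/[CH:5]=[CH:2]/Sc1ccccc1`. C5 bears a methyl group. C2 bears the sulfur, and the sulfur carries a phenyl ring. The product `C[C@H]1CN=N[C@@H]1Sc1ccccc1` has a five-membered ring.

Which bonds must change? C9-C5 forms. N1-C2 forms. Both happen in the same step, and the reacting atoms make a ring of five atoms at the saddle point.

Now the height, blind. The forecaster reasoned that the sulfide is a mild donor and that the methyl group on C5 adds a further mild push. The forecaster judged the alkene to be weakly activated toward this dipole. The barrier should then lie somewhat above that of an acrylate partner. For the reaction energy, the forecaster reasoned that two pi bonds are traded for two sigma bonds in a relaxed five-membered ring. It expected a large release of energy, trimmed by eclipsing of the two substituents (a mistake, since they are trans and cannot eclipse each other) and by the lost conjugation between sulfur and the alkene.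

I need a convention before any energy: the level is ωB97M-V/def2-TZVP//B3LYP-D3(BJ)/def2-SVP in the gas phase and the energies are given in electronic energy, unless something else is named; a barrier is counted from the separated molecules.

For the climb to the saddle point I get an 18.6 kcal/mol barrier in electronic energy above the separated molecules at ωB97M-V/def2-TZVP//B3LYP-D3(BJ)/def2-SVP in the gas phase. On the height, the blind forecast of 17.0 kcal/mol for the barrier in electronic energy above the separated molecules at ωB97M-V/def2-TZVP//B3LYP-D3(BJ)/def2-SVP in the gas phase came out 1.6 kcal/mol too low, which counts as a hit. The step ends at a -39.2 kcal/mol reaction energy in electronic energy between the separate, relaxed molecules of the two sides at ωB97M-V/def2-TZVP//B3LYP-D3(BJ)/def2-SVP in the gas phase. The blind forecast of -40.0 kcal/mol for the reaction energy in electronic energy between the separate, relaxed molecules of the two sides at ωB97M-V/def2-TZVP//B3LYP-D3(BJ)/def2-SVP in the gas phase came out 0.8 kcal/mol too low, which counts as a hit.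

That was one kind of energy. I go on to the next kinds, one at a time. Vibrations come in: going from electronic energy to electronic energy with zero-point energy at B3LYP-D3(BJ)/def2-SVP in the gas phase raises the barrier, counted from the separated molecules, by 1.9 kcal/mol. That leaves a 20.5 kcal/mol barrier in electronic energy with zero-point energy above the separated molecules at ωB97M-V/def2-TZVP//B3LYP-D3(BJ)/def2-SVP in the gas phase.

Next, enthalpy. The enthalpy of activation is the difference in heat content between the saddle point and the starting molecules, thermal terms included. Here the calculation has a 19.7 kcal/mol barrier in enthalpy above the separated molecules at ωB97M-V/def2-TZVP//B3LYP-D3(BJ)/def2-SVP in the gas phase.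

Then free energy. Here going from electronic energy to free energy (harmonic, 1 atm) at B3LYP-D3(BJ)/def2-SVP in the gas phase raises the barrier, counted from the separated molecules, by 13.4 kcal/mol. The saddle point then stands at a 32.0 kcal/mol barrier in free energy (harmonic, 1 atm) above the separated molecules at ωB97M-V/def2-TZVP//B3LYP-D3(BJ)/def2-SVP in the gas phase.

I change the treatment of the low modes and obtain a 32.6 kcal/mol barrier in free energy (low modes after Grimme, 1 atm) above the separated molecules at ωB97M-V/def2-TZVP//B3LYP-D3(BJ)/def2-SVP in the gas phase.

The standard state remains. With the harmonic treatment I find a 30.2 kcal/mol barrier in free energy (harmonic, 1 M) above the separated molecules at ωB97M-V/def2-TZVP//B3LYP-D3(BJ)/def2-SVP in the gas phase. With the other treatment of the low modes the same saddle point shows a 30.7 kcal/mol barrier in free energy (low modes after Grimme, 1 M) above the separated molecules at ωB97M-V/def2-TZVP//B3LYP-D3(BJ)/def2-SVP in the gas phase.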